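`C[C:5]1=[C:4](c2ccoc2)[CH2:3][C:7](=[O:8])[CH2:1]1`

A: Start with the drawing. C5 carries a methyl group and C4 carries a furyl ring, and these two carbons share the ring's double bond. C3 and C1 are methylene carbons, each bonded to the carbonyl carbon C7, which bears O8. C3 stands next to C4, and C1 stands next to C5. The ketone is a five-membered ring.

B: So C3 has the furyl-bearing carbon as its neighbour, and C1 has the methyl-bearing one. What does the step do to them?

A: The step is drawn as `C[C:5]1=[C:4](c2ccoc2)[CH2:3][C:7](=[O:8])[CH2:1]1>>C[C:5]([C:4](c1ccoc1)=[CH2:3])=[CH2:1].[C-:7]#[O+:8]`. The step drawn here, read from left to right, is a cheletropic loss of carbon monoxide from a cyclic ketone to a diene.

B: Which bonds change?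

A: By bond order is meant the Wiberg bond order in the IAO basis, by charge the IAO charge. C3-C7 breaks and C1-C7 breaks, so C7 keeps only O8 and leaves with it as carbon monoxide. C3-C4 rises to a double bond, C5-C1 rises to a double bond, C7-O8 rises to a triple bond, and C4-C5 drops to a single bond.

B: What would one expect from the structures alone, and how many stages?

A: The forecaster reasoned that the step was thermally permitted for a ring of this size, so a single transition state should carry it, with no hidden intermediate.

B: And the height of that climb?

A: The forecaster reasoned that two strong carbon-carbon single bonds had to stretch before the diene and the triple bond of carbon monoxide would pay anything back. It argued that the methyl group and the furyl ring should extend conjugation in the developing diene and ease that cost. It expected that relief to stay limited.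

B: Are the two breaking bonds equal in that reasoning?

A: The forecaster judged them inequivalent. It reasoned, mistakenly, that radical or cationic character at C3 should spread through C4 into the furyl ring; C4 is the middle carbon of the allyl unit, so such character spreads to C5 and not into that ring. The methyl group on C5 could offer C1 nothing of that kind, in the forecaster's view. It expected C3-C7 to run ahead of C1-C7.

B: Where along the path should the saddle point fall?

A: The forecaster pictured a central transition state with both bonds stretched yet unbroken, since it judged the reaction close to thermoneutral.

B: Then to the calculation. What do the two ring bonds to C7 look like near the start of the stretch?

A: Energies are given in electronic energy at B3LYP-D3(BJ)/def2-SVP in the gas phase, unless something else is named, and a barrier is counted from the minimum at the reactant end of the path. At 2% of the stretch of the path in which the bonds change the electronic energy at B3LYP-D3(BJ)/def2-SVP in the gas phase is 18.7 kcal/mol above the minimum at the reactant end of the path, with C3-C7 at 1.57 Å (bond order 0.92), C1-C7 at 1.60 Å (0.90).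

B: Next I want the saddle point itself. Where does it stand?

A: The transition state lies at 53% of the stretch of the path in which the bonds change. The blind forecast that the transition state would be central holds: judged by how far the bond changes have come, the transition state is central.

B: How high is it?

A: The saddle point stands at a barrier of 57.1 kcal/mol in electronic energy above the minimum at the reactant end of the path at B3LYP-D3(BJ)/def2-SVP in the gas phase. Beside that comes a barrier of 58.8 kcal/mol in electronic energy above the minimum at the reactant end of the path at ωB97M-V/def2-TZVP//B3LYP-D3(BJ)/def2-SVP in the gas phase. On the height, the blind forecast of 50.0 kcal/mol for the barrier in electronic energy above the minimum at the reactant end of the path at B3LYP-D3(BJ)/def2-SVP in the gas phase came out 7.1 kcal/mol too low.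

B: And the two ring bonds to C7, do they change in turn or at once?

A: C3-C7 is half changed at 49% of the stretch of the path in which the bonds change, and C1-C7 is half changed at 45% of that stretch. The sequence: the blind forecast that C3-C7 would change before C1-C7 along the path stays open: the calculation does not settle it.

B: What about the shape of the whole path, one hump or several?

A: The forecast that the path would run in one stage holds: the path runs in one stage.

B: One last look. Past the saddle point, what do the two ring bonds to C7 show?

A: At 76% of the stretch of the path in which the bonds change the electronic energy at B3LYP-D3(BJ)/def2-SVP in the gas phase is 50.3 kcal/mol above the minimum at the reactant end of the path, with C3-C7 at 2.36 Å (bond order 0.16), C1-C7 at 2.43 Å (0.14). At 76% of that stretch the path is not yet at its end: the energy there lies 18.8 kcal/mol above the minimum at the product end of the path. The balance is a reaction energy of 31.5 kcal/mol in electronic energy between the minima at the two ends of the path at B3LYP-D3(BJ)/def2-SVP in the gas phase. At this level and between these minima, the reaction is more uphill than the forecaster's guess of close to thermoneutral. With the geometries unchanged, a better level, ωB97M-V/def2-TZVP, gives this step a reaction energy of +26.2 kcal/mol.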